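At the reactant end of the path, before any bond has started to change, there are two intact ketenes, each with a central carbon doubly bonded to one oxygen and to another carbon. The step as drawn is `CO[C:9](C)=[C:6]=O.CC(F)=[C:7]=[O:4]>>CO[C@:9]1(C)[C:6](=O)[O:4]/[C:7]1=C(\C)F`. As drawn, from left to right, this step is a [2+2] cycloaddition of two ketenes to a 4-alkylidene beta-lactone (the diketene type).

One ketene is `CO[C:9](C)=[C:6]=O`. Its central carbon is C6, and its outer carbon, C9, carries a methoxy group and a methyl group. The other ketene is `CC(F)=[C:7]=[O:4]`. Its central carbon is C7, its oxygen is O4, and the outer carbon bonded to C7 carries a fluorine atom and a methyl group. Neither ketene has a formal charge. The two ketenes react at different double bonds: the ketene with the methoxy group reacts at its carbon-carbon double bond, and the ketene with the fluorine atom reacts at its carbon-oxygen double bond.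

Two bonds form. C9-C7 joins the outer carbon of the ketene with the methoxy group to the central carbon of its partner. C6-O4 joins the central carbon of the ketene with the methoxy group to the oxygen of its partner. In the same step, C9-C6 drops to a single bond, and C7-O4 drops to a single bond. The oxygen on C6 stays doubly bonded to that carbon, and the carbon-carbon double bond of the ketene with the fluorine atom also stays in place.

The product is `CO[C@:9]1(C)[C:6](=O)[O:4]/[C:7]1=C(\C)F`. Its four-membered ring holds three carbons and one oxygen, in the sequence C9, C6, O4, C7. C9 is now a ring carbon with four different substituents: the methoxy group, the methyl group, C6 and C7. C6 is the carbonyl carbon of the lactone, and O4 is the ring oxygen between C6 and C7. C7 bears the double bond that leaves the ring, and the carbon at its far end carries the fluorine atom and the methyl group.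

How far a bond has come means the share that it has made of its change in Wiberg bond order between the path's two ends; energies are electronic, at B3LYP-D3(BJ)/def2-SVP, in the gas phase, counted from the complex of the two partners. The step has a barrier of 9.7 kcal/mol and a reaction energy of -45.5 kcal/mol. The saddle point has C9-C7 at 2.05 Å (bond order 0.34) and C6-O4 at 2.44 Å (bond order 0.10). On the mean the two forming bonds have come 23% of their way at the saddle point; the 251 steps of its class computed alike show a median of 33%, eight of ten between 26% and 44%: this step lies under the lower end of that span. Cut in two at their median reaction energy, -30.8 kcal/mol, these steps part so: the more downhill half has its saddle points at a median of 28%, the other half at 39%: in this class the bonds have come less far at the saddle points of the more downhill steps; this step is of the more downhill half. Three classes, computed alike and ordered by their median reaction energies, each with that median and, behind it, the median of how far the bonds have come at its saddle points: 123 steps of the kind a 1,3-dipolar cycloaddition of an azomethine ylide to an alkyne: -67.2 kcal/mol, 21%; this step's own class, 251 steps: -30.8 kcal/mol, 33%; 210 steps of the kind an electrocyclic ring opening of a cyclobutene: -9.5 kcal/mol, 45%. Over the steps of this step's class the bond in C9-C7's place is the further along at the saddle point in 97 of every 100, the one in C6-O4's place in 0; in 3 the two are level or no call can be made; in this step C9-C7 is the further along. In this step's class the bonds have come within 11 points of the class's median in eight of ten or more of the steps: so much to allow for on a next step of the class; less far the more downhill that next step is.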